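You begin where the forecaster began. It could see the structures, the bonds that change, the level and the medium; it could see no number of the calculation. Here is the step as drawn: `Brc1ccc([NH2+:1][BH3-:7])cc1.COC[CH:2]=[O:5]>>Brc1ccc([NH:1][BH2:7])cc1.COC[CH2:2][OH:5]`. As drawn, from left to right, this step is a transfer of two hydrogens from an amine borane to a carbonyl group. Now look at who is who: partner A is `[BH3-:7][NH2+:1]c1ccc(Br)cc1`, which bears N1, H7, H1 and B7, and partner B is `COC[CH:2]=[O:5]`, which bears C2 and O5. What do you read off the drawing? Nitrogen carries the bromophenyl ring, H1 and boron, and boron carries H7. On the other side, C2 and O5 make up the aldehyde group, with a methoxymethyl group on C2. What must happen? Two bonds break, B7-H7 and H1-N1, and two form, H7-C2 and H1-O5, while C2-O5 drops to a single bond.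

What would somebody predict from this alone? From the structures one would expect the bromophenyl ring to make H1 more acidic, and it should also drain electron density from the boron end, leaving H7 less willing to go. The methoxymethyl group should make C2 a little more electrophilic. The forecaster reasoned that these effects would roughly balance, and it expected a barrier typical of such double transfers to aldehydes. The forecaster expected B7-H7 to be clearly stretched at the transition state, while it expected H7-C2 to stay well above its final length. The forecaster pictured the breaking and forming bonds at mid-change, and it concluded that the transition state would be central.

Now the calculation takes over: what follows is electronic energy at ωB97M-V/def2-TZVP on geometries from B3LYP-D3(BJ)/def2-SVP in the gas phase, with each barrier counted from the separated molecules, wherever nothing else is named. How high is the climb? The calculation puts the step at a 4.2 kcal/mol barrier in electronic energy above the separated molecules at ωB97M-V/def2-TZVP//B3LYP-D3(BJ)/def2-SVP in the gas phase. The blind forecast of 22.0 kcal/mol for the barrier in electronic energy above the separated molecules at ωB97M-V/def2-TZVP//B3LYP-D3(BJ)/def2-SVP in the gas phase was 17.8 kcal/mol too high. Across the whole drawn step stands a reaction energy that comes to -30.7 kcal/mol in electronic energy between the separate, relaxed molecules of the two sides at ωB97M-V/def2-TZVP//B3LYP-D3(BJ)/def2-SVP in the gas phase.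

What does it cost to bring the two molecules into shape? The calculation charges 16.8 kcal/mol of electronic energy to distort partner A into its transition-state shape at B3LYP-D3(BJ)/def2-SVP in the gas phase. Beside that stands 15.1 kcal/mol of electronic energy to distort partner B into its transition-state shape at B3LYP-D3(BJ)/def2-SVP in the gas phase. The two shaped partners then meet with an electronic interaction energy of -34.9 kcal/mol between the two distorted partners at the transition state at B3LYP-D3(BJ)/def2-SVP in the gas phase.

Next, the geometry, and you should take boron to begin with. The path opens with a B7-H7 distance of 1.22 Å at the reactant end of the path, and the transition state has a B7-H7 distance of 1.35 Å at the transition state. The forecast of 1.35 Å for B7-H7 was exactly right, which counts as a hit. Over on the carbon side, the path ends with an H7-C2 distance of 1.11 Å at the product end of the path, and the transition state has an H7-C2 distance of 1.45 Å at the transition state. The forecast of 1.45 Å for H7-C2 was exactly right, which counts as a hit. And the other hydrogen? The transition state holds it with an H1-N1 distance of 1.15 Å and an H1-O5 distance of 1.37 Å.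

For the remaining numbers, bond orders are Wiberg bond orders in the IAO basis and charges are IAO charges, at B3LYP-D3(BJ)/def2-SVP. Where has the charge gone? Partner A has given up 0.22 e of charge at the transition state, and partner B has taken up 0.22 e of charge at the transition state. How far have the bonds come? On the breaking side, the transition state has a bond order of 0.58 for H1-N1 at the transition state and a bond order of 0.56 for B7-H7. On the forming side, it has a bond order of 0.29 for H1-O5 and a bond order of 0.37 for H7-C2. The carbonyl group stands with a bond order of 1.41 for C2-O5. Along the path the bonds change in one stage, and on average the four forming and breaking bonds stand at 35% of their change in bond order at the transition state. The blind forecast that the transition state would be central does not hold: the saddle point is early.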